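In `COC(=O)[C:8]1=[C:4](C=O)[C@@H:7]2O[C@H:2]1[CH:5]=[CH:1]2>>COC(=O)[C:8]#[C:4]C=O.o1[cH:7][cH:1][cH:5][cH:2]1`, a methyl ester group sits on C8 and a formyl group on C4, the two carbons of the substituted double bond of the reactant `COC(=O)[C:8]1=[C:4](C=O)[C@H:7]2[CH:1]=[CH:5][C@@H:2]1O2`. Each group is attached to its ring carbon through its carbonyl carbon, and the ester group carries its methoxy oxygen on that same carbonyl carbon. Neither C4 nor C8 bears a hydrogen. Read along the carbon ring, the atoms run C8, C4, C7, C1, C5, C2 and back to C8. C7 therefore stands next to the carbon bearing the formyl group, and C2 next to the carbon bearing the ester group. These two bridgehead carbons each bear one hydrogen, and the ring oxygen links them. C1 and C5 make up the second double bond of the reactant; each bears one hydrogen and no other group, with C1 joined to C7 and C5 joined to C2. No atom carries a formal charge in any of the three structures.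

As drawn, from left to right, this step is a retro-Diels-Alder loss of an alkyne from a 7-oxanorbornadiene to a furan.

The reactant is a bicycle: a six-membered carbon ring with a single oxygen atom spanning two opposite corners. One molecule goes to two in this step. Two bonds break: C7-C4 and C2-C8. Each joins a bridgehead carbon to one carbon of the substituted double bond, so the carbons bearing the ester and formyl groups leave as one fragment. That fragment is the alkyne `COC(=O)[C:8]#[C:4]C=O`, in which C8-C4 rises to a triple bond. The ester group stays on C8 and the formyl group stays on C4. The remaining ring atoms, C7, C1, C5, C2 and the oxygen, stay bonded in one ring, the furan `[cH:5]1[cH:1][cH:7]o[cH:2]1`. In that ring, C7-C1 rises to a double bond, C5-C2 rises to a double bond, and C1-C5 drops to a single bond. The two carbon-oxygen bonds of the bridge stay in place from reactant to product. Each of the four furan carbons keeps its one hydrogen.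

A bond's progress is the share made of its change in Wiberg bond order from end to end of the path; the energies, electronic, in the gas phase, at B3LYP-D3(BJ)/def2-SVP, count from the minimum at the reactant end of the path. 33.8 kcal/mol is the barrier, +17.2 kcal/mol the reaction energy. At the saddle point C7-C4 measures 2.64 Å (bond order 0.19) and C2-C8 measures 1.79 Å (bond order 0.60). The 90 steps of its class, computed alike, have a median of 60% for how far the two breaking bonds have come at the saddle point, and eight of ten lie between 59% and 62%; here it is 59% on the mean: this step lies at the lower edge of that span, within a point of its end. Halved at the median of their reaction energies, +11.2 kcal/mol, these steps show a median of 60% at the saddle points of the less uphill half and of 61% in the other half: within a point of each other: in this class the two halves do not part; this step is of the more uphill half. The 87 classes computed alike, cut in three by their median reaction energies: in the most downhill third (-107.9 kcal/mol to -31.5 kcal/mol) the classes' saddle points lie at a median of 27%, in the middle third at 39%, in the third at the uphill end (-9.5 kcal/mol to +39.7 kcal/mol) at 51%; this step's class, at +11.2 kcal/mol, is of the last third; for related steps textbooks know this direction, the more downhill the earlier the saddle point, as the Hammond postulate. Eight of ten or more of the steps of this step's class keep within 2 points of its median; allow for as much on a next step of the class. On the same geometries the more reliable ωB97M-V/def2-TZVP gives this step a barrier of 41.2 kcal/mol and a reaction energy of +21.2 kcal/mol. At ωB97M-V/def2-TZVP the median reaction energy for this step's class would be about +14 kcal/mol in place of +11.2 kcal/mol.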